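The bonds to be made and broken carry their atom labels in the reaction as drawn: `COc1ccc(-c2cc[c:6](-[c:5]3[n:4][o:7][c:1](=O)[o:9]3)cn2)cc1>>COc1ccc(-c2cc[c:6]([N:4]=[C:5]=[O:9])cn2)cc1.O=[C:1]=[O:7]`. The step drawn here, read from left to right, is a loss of carbon dioxide from a dioxazolone to an isocyanate (the Lossen type). One bond forms, C6-N4, and three break: C6-C5, N4-O7 and C1-O9. Two further bonds, C5-O9 and O7-C1, each rise to a double bond.

The starting molecule, `COc1ccc(-c2cc[c:6](-[c:5]3[n:4][o:7][c:1](=O)[o:9]3)cn2)cc1`, has three rings in a row. At one end stands a benzene ring with a methoxy group, para to the bond that joins it to the middle ring, a pyridine. That aryl group sits on the pyridine carbon next to the ring nitrogen. The third ring is the five-membered dioxazolone, with C5, N4, O7, C1 and O9 in that order around it. C6 is the pyridine carbon that holds the dioxazolone. It stands para to the carbon bearing the aryl group, and one ring carbon lies between C6 and the pyridine nitrogen. At the reacting atoms, C5 is joined to C6, N4 and O9. N4 is joined to C5 and O7, and C1 bears a carbonyl oxygen outside the ring besides its ring neighbours O7 and O9.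

In `COc1ccc(-c2cc[c:6]([N:4]=[C:5]=[O:9])cn2)cc1`, C6 bears N4, and N4, C5 and O9 make up the new isocyanate chain, with C5 double-bonded to both its neighbours. C1 leaves with O7 and its carbonyl oxygen as carbon dioxide, `O=C=O`.

The geometries come from B3LYP-D3(BJ)/def2-SVP; the barriers, electronic energies in the gas phase, count from the reactant at its lowest located minimum. This step's barrier is 49.4 kcal/mol at M06-2X/def2-TZVP and 44.7 kcal/mol at ωB97M-V/def2-TZVP: it moves by -4.7 kcal/mol. The 132 steps of its class computed alike show -4.2 kcal/mol in the median for that change, eight of ten between -4.8 kcal/mol and -3.6 kcal/mol: this step lies inside that span. A next step of this class computed alike: its barrier at M06-2X/def2-TZVP plus the class's median, give or take 0.6 kcal/mol, is what to expect at ωB97M-V/def2-TZVP: it held in eight of ten or more of these steps. This step's own sum, 45.2 kcal/mol, misses its barrier at ωB97M-V/def2-TZVP by 0.5 kcal/mol: within the allowance.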